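`CCC(=O)[C:5]1=[CH:4][CH:6]=[CH:3][CH2:7][S:8]1`

Bonds to make and break: S8-C7, S8-C5, C7-C3, C6-C4, C3-C6 and C4-C5, in this reaction: `CCC(=O)[C:5]1=[CH:4][CH:6]=[CH:3][CH2:7][S:8]1>>CCC(=O)[C:5](/[CH:4]=[CH:6]\[CH:3]=[CH2:7])=[S:8]`. The step drawn here, read from left to right, is a six-electron ring opening of a 2H-thiopyran, in which the bond from sulfur to the saturated ring carbon breaks, to an open-chain thiocarbonyl compound with a cis middle double bond. The left side is a six-membered ring of five carbons and one sulfur. S8 is bonded to C5, C5 is double-bonded to C4, C4 is single-bonded to C6, C6 is double-bonded to C3, C3 is single-bonded to C7, and C7 is bonded to S8. C7 is the ring's methylene carbon, with two hydrogens. C4, C6 and C3 carry one hydrogen each. C5 carries a propanoyl group: a ketone carbonyl attached directly to the ring, with an ethyl group beyond it. The right side is an open chain with no ring. S8-C7 breaks. S8-C5 rises to a double bond. C4-C5 drops to a single bond. C6-C4 rises to a double bond. C3-C6 drops to a single bond. C7-C3 rises to a double bond. On the product side S8 is bonded to C5 alone, and C5 stands directly beside the ketone carbonyl carbon. C7 is now a methylene end, and the chain stops there in a vinyl group. Electronic energies in the gas phase are used throughout; both levels are run on one set of geometries, from B3LYP-D3(BJ)/def2-SVP; reaction energies are differences between the reactant and the product, each at its lowest located minimum. From B3LYP-D3(BJ)/def2-SVP to ωB97M-V/def2-TZVP this step's reaction energy goes from 16.6 kcal/mol to 22.8 kcal/mol; that is a shift of +6.2 kcal/mol. In this class, with 290 steps counted, the shift has its median at +5.6 kcal/mol; +3.8 kcal/mol to +7.0 kcal/mol holds eight of ten; this step, one of those counted, lies inside that span. With a further step of this class in hand, the class's rule gives that step's reaction energy at ωB97M-V/def2-TZVP as the one at B3LYP-D3(BJ)/def2-SVP plus 5.6 kcal/mol; 1.8 kcal/mol is the margin, that span's farthest reach from its median; the margin is on the shift between the two levels alone, not on how accurate either level is. For this step the rule yields 16.6 kcal/mol plus 5.6 kcal/mol, that is 22.2 kcal/mol, against 22.8 kcal/mol at ωB97M-V/def2-TZVP; the two values lie 0.6 kcal/mol apart, inside the margin.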